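Let us put the step on the board: `COc1ccc([C:1]#[N+:8][N-:6]C)cc1.C[C:5]#[CH:9]>>COc1ccc(-[c:1]2[n:8][n:6](C)[cH:9][c:5]2C)cc1`. On the left, C1 carries an aryl ring with a methoxy group para to the point of attachment, and a triple bond joins C1 to N8, which bears the positive formal charge. N8 is bonded to N6, which bears the negative formal charge and a methyl group. In the alkyne, C5 carries a methyl group and C9 carries a hydrogen atom, and C5-C9 is the triple bond between them. On the right we see a five-membered ring of C1, N8, N6, C9 and C5, with the aryl ring still on C1, methyl groups still on N6 and C5, and the hydrogen still on C9. So C1-C5 forms and N6-C9 forms: two new bonds, each joining one end of the three-atom chain to one end of the alkyne. C1-N8 and C5-C9, both drawn triple on the left, stand as ring bonds on the right.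

The step drawn here, read from left to right, is a 1,3-dipolar cycloaddition of a nitrile imine to an alkyne.

Now we want heights. How high is the barrier on the way to this ring, how much energy does the whole step release, and how far do those numbers differ from one level of theory to another? We locate the saddle point and the minima on both sides at B3LYP-D3(BJ)/def2-SVP; each of the other levels is a single point on those geometries. Unless something else is named, an energy here is an electronic energy at B3LYP-D3(BJ)/def2-SVP in the gas phase, and a barrier is counted from the complex of the two partners. For the climb, the calculation finds a barrier above the complex of the two partners, in electronic energy at B3LYP-D3(BJ)/def2-SVP in the gas phase that comes to 12.3 kcal/mol. Between the two ends of the path we have a -101.6 kcal/mol reaction energy between the minima at the two ends of the path, in electronic energy at B3LYP-D3(BJ)/def2-SVP in the gas phase.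

We hold the functional and exchange the basis set. What does that do to these two numbers? The first such single point delivers a barrier above the complex of the two partners, in electronic energy at B3LYP-D3(BJ)/6-31G(d)//B3LYP-D3(BJ)/def2-SVP in the gas phase that comes to 11.1 kcal/mol. For the whole step it carries a -101.6 kcal/mol reaction energy between the minima at the two ends of the path, in electronic energy at B3LYP-D3(BJ)/6-31G(d)//B3LYP-D3(BJ)/def2-SVP in the gas phase. With B3LYP-D3(BJ)/def2-SVP as the reference, B3LYP-D3(BJ)/6-31G(d)//B3LYP-D3(BJ)/def2-SVP gives a barrier, counted from the complex of the two partners, that is 1.2 kcal/mol lower, in electronic energy in the gas phase.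

The second basis set comes next. Its single point yields a barrier above the complex of the two partners, in electronic energy at B3LYP-D3(BJ)/def2-TZVP//B3LYP-D3(BJ)/def2-SVP in the gas phase that comes to 12.8 kcal/mol. The whole step now stands at a -94.8 kcal/mol reaction energy between the minima at the two ends of the path, in electronic energy at B3LYP-D3(BJ)/def2-TZVP//B3LYP-D3(BJ)/def2-SVP in the gas phase. With B3LYP-D3(BJ)/def2-SVP as the reference, B3LYP-D3(BJ)/def2-TZVP//B3LYP-D3(BJ)/def2-SVP moves the barrier, counted from the complex of the two partners, by no more than 0.5 kcal/mol, which counts as about the same, in electronic energy in the gas phase.

Now we hold the basis set of the optimisation and exchange the functional. What becomes of the same saddle point here? This single point yields a barrier above the complex of the two partners, in electronic energy at ωB97X-D/def2-SVP//B3LYP-D3(BJ)/def2-SVP in the gas phase that comes to 14.6 kcal/mol. For the whole step we read off a -111.4 kcal/mol reaction energy between the minima at the two ends of the path, in electronic energy at ωB97X-D/def2-SVP//B3LYP-D3(BJ)/def2-SVP in the gas phase. With B3LYP-D3(BJ)/def2-SVP as the reference, ωB97X-D/def2-SVP//B3LYP-D3(BJ)/def2-SVP gives a barrier, counted from the complex of the two partners, that is 2.3 kcal/mol higher, in electronic energy in the gas phase.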